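`[CH:5]#[N+:1][CH2-:6].FC(F)[C:9](C1CC1)=[O:4]>>FC(F)[C@@:9]1(C2CC2)[CH:5]=[N:1][CH2:6][O:4]1`

`CC[C:5]#[N+:1][CH2-:6].FC(F)[C:9](C1CC1)=[O:4]>>CC[C:5]1=[N:1][CH2:6][O:4][C@@:9]1(C(F)F)C1CC1`

One class holds both reactions shown: taken from left to right as drawn, either one is a 1,3-dipolar cycloaddition of a nitrile ylide to a carbonyl group.

Same in both: the ketone on the left-hand side, with carbonyl carbon C9 double-bonded to O4 and carrying a difluoromethyl group and a cyclopropyl group. Each left-hand side also has a nitrile ylide, the chain C5, N1, C6, with a triple bond between C5 and N1, a positive formal charge on N1 and a negative one on the methylene end C6. Each right-hand side is one neutral molecule with a five-membered ring, running C9, C5, N1, C6, O4 and back to C9. For both members, two bonds are new on the right: C5-C9 forms and C6-O4 forms. C9-O4 drops to a single bond. The carbon-nitrogen triple bond of the left-hand side is a double bond on the right, and both formal charges are gone. No pair of bonded atoms on the left is parted on the right.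

The one changed group sits on C5. The hydrogen member has a hydrogen atom there, the ethyl member an ethyl group, on both sides of the reaction. That puts the group directly on an atom whose bonds change: the end carbon of the ylide on the left, the ring carbon bonded to C9 and N1 on the right.

A reaction energy is, for both members, the difference between the separate, relaxed molecules of the two sides, left-hand side subtracted from right-hand side; only the kind of energy changes; level and medium stay B3LYP-D3(BJ)/def2-SVP and the gas phase; structures are not part of the comparison: reactants and products are those of B3LYP-D3(BJ)/def2-SVP, and so are the harmonic frequencies; which member has the lower, that is the more negative, reaction energy is said only for differences above 1.0 kcal/mol; free energy is meant at 298.15 K, with each molecule as an ideal gas at 1 atm; a product that is one molecule has less free motion than the two reactants had, and only the free energy counts that loss of entropy.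

Taken in electronic energy, the reaction energy is -55.2 kcal/mol in the hydrogen member's case and -57.7 kcal/mol in the ethyl member's, so that the ethyl member lies 2.5 kcal/mol lower.

The reaction energies in free energy are -35.8 kcal/mol (the hydrogen member) and -37.6 kcal/mol (the ethyl member); the difference comes to 1.8 kcal/mol, and the lower value belongs to the ethyl member.

Subtracting the hydrogen member's reaction energy from the ethyl member's gives the energy of a formal exchange: the ethyl member's reaction forwards, the hydrogen member's backwards.

The shifts from electronic energy to free energy are +19.4 kcal/mol (the hydrogen member) and +20.1 kcal/mol (the ethyl member); that takes the difference from -2.5 kcal/mol to -1.8 kcal/mol: a change of 0.7 kcal/mol.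

For 35 pairs from 33 reactions of the class, by size, reaction energies shift by 19.6 kcal/mol in the median and differences change by 0.6 kcal/mol; eight in ten differences change by no more than 0.8 kcal/mol; ranking is possible in electronic energy for 25 pairs: in free energy the ranking comes out the same in 19, opposite in none, too close to call in 6; this pair is part of that count.

On a further pair from this class, carry the difference in electronic energy over unchanged; eight times out of ten the difference in free energy lies within 0.8 kcal/mol of that; of the 25 ranked pairs the ranking survives in 19; the 0.6 kcal/mol of a difference compares with 19.6 kcal/mol for a reaction energy on its own: at least double; the counts compare one setting with the other and give no verdict on the harmonic treatment.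

This pair: a change of 0.7 kcal/mol in the difference, within the 0.8 kcal/mol that covers eight pairs in ten; the ranking is the same both times: the ethyl member lies lower in electronic energy and in free energy.

How often such an estimate holds was counted on some computed cases of the class; for further cases it may hold less often.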